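`COC(=O)Oc1cc[c:4]([N:1]=[N+:2]=[N-:3])[n:6]c1`

Look at the drawing with me before anything else. On the left you have a six-membered ring with one ring nitrogen, N6. Its neighbour C4 carries the azide group, bonded through N1, with N2 in the middle and N3 at the end of the chain. The methyl carbonate group sits on the ring carbon opposite C4, bonded through oxygen, and no bond of it changes in this step.

Now the whole step as drawn: `COC(=O)Oc1cc[c:4]([N:1]=[N+:2]=[N-:3])[n:6]c1>>COC(=O)Oc1cc[c:4]2[n:1][n:2][n:3][n:6]2c1`.

What do you see when you hold the two sides against each other? Every atom on the left is there on the right, so reactant and product are isomers. The right side carries a new five-membered ring, made of one carbon and four nitrogens and fused to the six-membered ring. Which atoms close it? Follow the chain from C4 through N1 and N2 to N3, then look at N6, which is bonded to C4: a bond between N3 and N6 closes the loop. The six-membered ring stays, and it shares C4 and N6 with the new ring. So N6-N3 forms, and no bond breaks.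

What else can you read off? N6 has two neighbours on the left and three on the right. C4 has the same three neighbours on both sides: N1, N6 and a ring carbon. Now count formal charges. On the left N2 bears a positive charge and N3 a negative one, and on the right the drawing has no formal charges at all.

How high is the barrier to this ring closure?

Each number in a solvent rests on single points at the gas-phase geometries, in electronic energy at B3LYP-D3(BJ)/def2-SVP, and is set against the gas phase; the barrier is counted from the minimum at the reactant end of the path; up to 0.5 kcal/mol counts as about the same. The calculation gives this closure a barrier of 21.4 kcal/mol in the gas phase. For acetonitrile, the conductor-like model lowers the barrier by 1.5 kcal/mol; SMD lowers it by 2.4 kcal/mol. For toluene, the conductor-like model lowers the barrier by 0.8 kcal/mol; SMD lowers it by 1.5 kcal/mol. Acetonitrile leaves the barrier 0.7 kcal/mol below where toluene leaves it, both in the conductor-like model. Charges are IAO charges. The labelled atoms are C4, the ring carbon that carries the azide group, N6, the ring nitrogen bonded to it, and N1, N2 and N3 of the azide chain; at them N6-N3 forms, C4-N1 gains double-bond character and N2-N3 goes down in bond order. The labelled atoms bear 0.38 e less charge, whatever its sign, at the transition state than at the reactant end of the path. In every 100 steps computed alike whose labelled atoms bear over 0.10 e less charge, signs aside, at the transition state, acetonitrile in the conductor-like model lowers the barrier in 31, raises it in 33 and leaves it about the same in 36: this step belongs to the 31 with the lower barrier; in SMD acetonitrile lowers this step's barrier.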